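The question is how high the barrier of the step `C=C/[CH:3]=[CH:8]\[CH:6]=[C:9](\C(F)(F)F)[CH2:5]C(=O)OC>>C=C[CH2:3]/[CH:8]=[CH:6]\[C:9](C(F)(F)F)=[CH:5]\C(=O)OC` stands, and what that figure means.

C5 bears the ester group and H5. Its neighbour C9 bears the trifluoromethyl group and is double-bonded to C6. C6 is joined to C8, and C8 is double-bonded to C3, which carries the vinyl group. Reading the two sides, H5-C5 breaks and H5-C3 forms. C5-C9 rises to a double bond, and C6-C8 rises to a double bond. C9-C6 drops to a single bond, and C8-C3 drops to a single bond.

The step drawn here, read from left to right, is a [1,5]-sigmatropic hydrogen shift.

The forecaster pictured the vinyl group and the two double bonds of the reactant as one conjugated triene, with the ester on a saturated carbon. It expected the vinyl group of the product to stand isolated and the new double bond to be conjugated with the ester carbonyl. The forecaster reasoned that this trade should make the product somewhat more stable, so the step should run mildly downhill. The forecaster reasoned that a hydrogen partly bonded to both ends should be the costly part of the climb. The forecaster argued that the ester should weaken the breaking bond on C5, and it expected the emerging conjugation to trim the barrier as well.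

For every energy below, the level is ωB97M-V/def2-TZVP//B3LYP-D3(BJ)/def2-SVP in the gas phase and the energies are given in electronic energy, unless something else is named; a barrier is counted from the reactant at its lowest located minimum. The calculation places the saddle point at a barrier of 44.5 kcal/mol in electronic energy above the reactant at its lowest located minimum at ωB97M-V/def2-TZVP//B3LYP-D3(BJ)/def2-SVP in the gas phase.

The blind forecast of 34.0 kcal/mol for the barrier in electronic energy above the reactant at its lowest located minimum at ωB97M-V/def2-TZVP//B3LYP-D3(BJ)/def2-SVP in the gas phase came out 10.5 kcal/mol too low.

Now the kind of energy can change. The zero-point correction leaves a barrier of 40.9 kcal/mol in electronic energy with zero-point energy above the reactant at its lowest located minimum at ωB97M-V/def2-TZVP//B3LYP-D3(BJ)/def2-SVP in the gas phase. Thermal terms give a barrier of 40.4 kcal/mol in enthalpy above the reactant at its lowest located minimum at ωB97M-V/def2-TZVP//B3LYP-D3(BJ)/def2-SVP in the gas phase.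

The free energy of activation is the gap in Gibbs energy between the reactant and the transition state at a given temperature and standard state.

The harmonic treatment yields a barrier of 42.9 kcal/mol in free energy (harmonic, 1 atm) above the reactant at its lowest located minimum at ωB97M-V/def2-TZVP//B3LYP-D3(BJ)/def2-SVP in the gas phase. Changing the standard state yields a barrier of 42.9 kcal/mol in free energy (harmonic, 1 M) above the reactant at its lowest located minimum at ωB97M-V/def2-TZVP//B3LYP-D3(BJ)/def2-SVP in the gas phase. The treatment of the low modes gives a barrier of 42.0 kcal/mol in free energy (low modes after Grimme, 1 atm) above the reactant at its lowest located minimum at ωB97M-V/def2-TZVP//B3LYP-D3(BJ)/def2-SVP in the gas phase. With the other standard state, the same treatment gives a barrier of 42.0 kcal/mol in free energy (low modes after Grimme, 1 M) above the reactant at its lowest located minimum at ωB97M-V/def2-TZVP//B3LYP-D3(BJ)/def2-SVP in the gas phase.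

The start of the count can change as well. The minimum at the reactant end of the path is a starting point of its own, and from it comes a barrier of 37.1 kcal/mol in electronic energy above the minimum at the reactant end of the path at ωB97M-V/def2-TZVP//B3LYP-D3(BJ)/def2-SVP in the gas phase.

The step leads on to its product. The path has a reaction energy of 3.3 kcal/mol in electronic energy between the minima at the two ends of the path at ωB97M-V/def2-TZVP//B3LYP-D3(BJ)/def2-SVP in the gas phase. It also has a reaction energy of 4.1 kcal/mol in electronic energy between the minima at the two ends of the path at B3LYP-D3(BJ)/def2-SVP in the gas phase. The two sides have a reaction energy of 10.8 kcal/mol in electronic energy between the separate, relaxed molecules of the two sides at ωB97M-V/def2-TZVP//B3LYP-D3(BJ)/def2-SVP in the gas phase.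

The blind forecast of -5.0 kcal/mol for the reaction energy in electronic energy between the separate, relaxed molecules of the two sides at ωB97M-V/def2-TZVP//B3LYP-D3(BJ)/def2-SVP in the gas phase came out 15.8 kcal/mol too low.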